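`N#CC[N:5]=[N+:2]=[N-:1].CC(=O)N(C)[CH:9]=[CH2:3]`

Student: my notes quote several barriers for this one cycloaddition; which of them is the barrier?

Tutor: Let us begin with the bonds. N5-C9 forms and N1-C3 forms, joining the azide `N#CC[N:5]=[N+:2]=[N-:1]` to the vinyl group of `[CH2:3]=[CH:9]N(C)C(C)=O`. In the drawn structures C9-C3 drops to a single bond, and N5-N2 drops to a single bond as well. The product `CC(=O)N(C)[C@H]1CN=NN1CC#N` holds a five-membered ring, and the whole change reads `N#CC[N:5]=[N+:2]=[N-:1].CC(=O)N(C)[CH:9]=[CH2:3]>>CC(=O)N(C)[C@@H:9]1[N:5](CC#N)[N:2]=[N:1][CH2:3]1`. There is one saddle point. How high does it lie, in which kind of energy, and counted from where?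

A convention comes before any number: what follows is electronic energy at ωB97M-V/def2-TZVP on geometries from B3LYP-D3(BJ)/def2-SVP in the gas phase wherever nothing else is named, with each barrier counted from the separated molecules. Under that convention the calculation finds a barrier of 13.8 kcal/mol in electronic energy above the separated molecules at ωB97M-V/def2-TZVP//B3LYP-D3(BJ)/def2-SVP in the gas phase.

Now change the kind of energy and keep the zero. With the vibrational ground level included, the same saddle point shows a barrier of 15.0 kcal/mol in electronic energy with zero-point energy above the separated molecules at ωB97M-V/def2-TZVP//B3LYP-D3(BJ)/def2-SVP in the gas phase. The enthalpy of activation is the difference in heat content, thermal energy included, between the transition state and the starting point of the count. For this step it comes out as a barrier of 14.3 kcal/mol in enthalpy above the separated molecules at ωB97M-V/def2-TZVP//B3LYP-D3(BJ)/def2-SVP in the gas phase. What happens on the way to free energy? The computed answer is a barrier of 28.6 kcal/mol in free energy (harmonic, 1 atm) above the separated molecules at ωB97M-V/def2-TZVP//B3LYP-D3(BJ)/def2-SVP in the gas phase. Treating the low modes differently gives a barrier of 29.0 kcal/mol in free energy (low modes after Grimme, 1 atm) above the separated molecules at ωB97M-V/def2-TZVP//B3LYP-D3(BJ)/def2-SVP in the gas phase. Moving the harmonic value to the other standard state gives a barrier of 26.7 kcal/mol in free energy (harmonic, 1 M) above the separated molecules at ωB97M-V/def2-TZVP//B3LYP-D3(BJ)/def2-SVP in the gas phase.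

Next, keep the kind of energy and move the zero. The two partners can form a complex, and that complex is a starting point of its own. From it, the optimised structures yield a barrier of 21.8 kcal/mol in electronic energy above the complex of the two partners at ωB97M-V/def2-TZVP//B3LYP-D3(BJ)/def2-SVP in the gas phase. In free energy the same zero gives a barrier of 24.9 kcal/mol in free energy (harmonic, 1 atm) above the complex of the two partners at ωB97M-V/def2-TZVP//B3LYP-D3(BJ)/def2-SVP in the gas phase. How far apart do the two zeros lie at the level of the geometries? There, counted from the complex of the two partners the barrier in electronic energy at B3LYP-D3(BJ)/def2-SVP in the gas phase is 10.3 kcal/mol higher than counted from the separated molecules. One caution: in a basis of this size each partner borrows the other's basis functions once the two are close, which lowers the complex and the transition state by a few kcal/mol against the separated molecules (basis-set superposition).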